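In `CO[C@@H:8](C)[CH2:3][O:5][CH:6]=[O:4]`, C8 carries a methoxy group, a methyl group and H8, and its neighbour C3 is a methylene carbon bonded to the ester oxygen O5. O5 is bonded to the formyl carbon C6, whose carbonyl oxygen is O4. The step as drawn is `CO[C@@H:8](C)[CH2:3][O:5][CH:6]=[O:4]>>CO[C:8](C)=[CH2:3].[O:5]=[CH:6][OH:4]`.

As drawn, from left to right, this step is an ester pyrolysis (syn elimination of an acid from a carboxylic or carbonic ester).

Which bonds change? H8-O4 forms, and H8-C8 and C3-O5 break. C8-C3 rises to a double bond, O5-C6 rises to a double bond and C6-O4 drops to a single bond. The reacting atoms form a ring of six atoms at the transition state.

How high should the climb be? The forecaster reasoned that the carbon-hydrogen and carbon-oxygen bonds must both be largely broken in the same transition state, with only weak compensation from the new bonds. A primary C3 would get little stabilization, which should keep the barrier on the high side. The methoxy lone pair should donate into the developing double bond and would modestly lower the barrier.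

And the balance between the two sides? The forecaster judged that the bonds lost and gained would leave the step mildly uphill in electronic energy. It reasoned that the conjugation of the enol ether and the strong oxygen-hydrogen bond of formic acid would offset part of the loss.

Now to the calculation. Here the level is ωB97M-V/def2-TZVP//B3LYP-D3(BJ)/def2-SVP in the gas phase, energies are told in electronic energy and a barrier is measured from the reactant at its lowest located minimum, save where something else is named. On that footing the saddle point stands at a 57.1 kcal/mol barrier above the reactant at its lowest located minimum, in electronic energy at ωB97M-V/def2-TZVP//B3LYP-D3(BJ)/def2-SVP in the gas phase. The blind forecast of 46.0 kcal/mol for the barrier in electronic energy above the reactant at its lowest located minimum at ωB97M-V/def2-TZVP//B3LYP-D3(BJ)/def2-SVP in the gas phase proved 11.1 kcal/mol too low.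

From where is the climb counted? A second starting point yields a 56.5 kcal/mol barrier above the minimum at the reactant end of the path, in electronic energy at ωB97M-V/def2-TZVP//B3LYP-D3(BJ)/def2-SVP in the gas phase.

What do other levels make of the same geometries? Keeping the structures of the saddle point and of the minima on both sides as B3LYP-D3(BJ)/def2-SVP gave them, the barrier in electronic energy above the reactant at its lowest located minimum in the gas phase is 53.0 kcal/mol at B3LYP-D3(BJ)/def2-SVP, 55.3 kcal/mol at B3LYP/6-31G(d), 58.2 kcal/mol at ωB97X-D/def2-SVP, 56.6 kcal/mol at ωB97X-D/def2-TZVP and 57.1 kcal/mol at ωB97M-V/def2-TZVP.

Each can be held against the level that made the geometries. Taking them in turn, set against B3LYP-D3(BJ)/def2-SVP, B3LYP/6-31G(d)//B3LYP-D3(BJ)/def2-SVP raises the barrier, counted from the reactant at its lowest located minimum, by 2.3 kcal/mol; both barriers are in electronic energy in the gas phase. Next, set against B3LYP-D3(BJ)/def2-SVP, ωB97X-D/def2-SVP//B3LYP-D3(BJ)/def2-SVP raises the barrier, counted from the reactant at its lowest located minimum, by 5.2 kcal/mol; both barriers are in electronic energy in the gas phase. The third comparison is this one: set against B3LYP-D3(BJ)/def2-SVP, ωB97X-D/def2-TZVP//B3LYP-D3(BJ)/def2-SVP raises the barrier, counted from the reactant at its lowest located minimum, by 3.6 kcal/mol; both barriers are in electronic energy in the gas phase.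

What does a surrounding medium do? Going from the gas phase to a conductor-like polarizable continuum model of toluene at B3LYP-D3(BJ)/def2-SVP, in electronic energy, moves the barrier, counted from the reactant at its lowest located minimum, by 0.4 kcal/mol: the two values count as about the same. Its companion model comes next: going from the gas phase to the SMD (solvation model based on density) continuum model of toluene at B3LYP-D3(BJ)/def2-SVP, in electronic energy, moves the barrier, counted from the reactant at its lowest located minimum, by 0.1 kcal/mol: the two values count as about the same. Then the second medium: going from the gas phase to a conductor-like polarizable continuum model of acetonitrile at B3LYP-D3(BJ)/def2-SVP, in electronic energy, moves the barrier, counted from the reactant at its lowest located minimum, by 0.6 kcal/mol: the two values count as about the same. Its companion model closes the list: going from the gas phase to the SMD (solvation model based on density) continuum model of acetonitrile at B3LYP-D3(BJ)/def2-SVP, in electronic energy, moves the barrier, counted from the reactant at its lowest located minimum, by 0.2 kcal/mol: the two values count as about the same.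

Where does the step lead? The path ends on an 8.4 kcal/mol reaction energy between the minima at the two ends of the path, in electronic energy at ωB97M-V/def2-TZVP//B3LYP-D3(BJ)/def2-SVP in the gas phase. The step also carries a 7.2 kcal/mol reaction energy between the minima at the two ends of the path, in electronic energy at B3LYP-D3(BJ)/def2-SVP in the gas phase. It further carries a 10.3 kcal/mol reaction energy between the separate, relaxed molecules of the two sides, in electronic energy at ωB97M-V/def2-TZVP//B3LYP-D3(BJ)/def2-SVP in the gas phase. The blind forecast of 10.0 kcal/mol for the reaction energy in electronic energy between the separate, relaxed molecules of the two sides at ωB97M-V/def2-TZVP//B3LYP-D3(BJ)/def2-SVP in the gas phase proved 0.3 kcal/mol too low, which counts as a hit.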